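`Fc1c(F)c(F)[c:5]([C:3](=[O:7])[N-:8][Cl:2])c(F)c1F`

I start with what is drawn. C3 is a carbonyl carbon, and it carries O7, the ring carbon C5 and N8. N8 bears the formal negative charge and also holds Cl2. The ring is a six-membered carbon ring with five fluorine atoms.

I write the step out: `Fc1c(F)c(F)[c:5]([C:3](=[O:7])[N-:8][Cl:2])c(F)c1F>>Fc1c(F)c(F)[c:5]([N:8]=[C:3]=[O:7])c(F)c1F.[Cl-:2]`.

As drawn, from left to right, this step is a Hofmann rearrangement of an N-haloamide anion to an isocyanate and a halide ion.

Now I read the two sides against each other. C5-N8 forms. C5-C3 breaks, and N8-Cl2 breaks. C3-N8 rises to a double bond. So the ring passes from C3 to N8, and chloride leaves.

How high should the barrier be? The forecaster pictured these bond changes happening together. The forecaster reasoned that the ring would carry its bonding electrons to a nitrogen short of electrons. The forecaster argued that a strongly electron-withdrawing ring should be a poor migrating group. That should push the barrier up. The forecaster thought that the anion would lose part of its spread over oxygen and nitrogen on the way up, and that this would add to the cost. A good leaving group should pull the other way, and a well-stabilised departing chloride should help too.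

What about the overall energy? The forecaster expected the step to run downhill. Trading a carbon-carbon bond and a nitrogen-chlorine bond for a strong carbon-nitrogen double bond should pay, and the release of a well-solvated chloride should add to that.

Now I need energies, so I fix the convention: barriers are counted from the reactant at its lowest located minimum; unless something else is named they are given in electronic energy, in a conductor-like polarizable continuum model of water, at ωB97M-V/def2-TZVP//B3LYP-D3(BJ)/ma-def2-SVP (with p functions on hydrogen); the geometries were optimised in that medium too.

I take the bare electronic energy of the saddle point first, and the calculation gives a 24.7 kcal/mol barrier in electronic energy above the reactant at its lowest located minimum at ωB97M-V/def2-TZVP//B3LYP-D3(BJ)/ma-def2-SVP (with p functions on hydrogen) in a conductor-like polarizable continuum model of water.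

The blind forecast of 28.0 kcal/mol for the barrier in electronic energy above the reactant at its lowest located minimum at ωB97M-V/def2-TZVP//B3LYP-D3(BJ)/ma-def2-SVP (with p functions on hydrogen) in a conductor-like polarizable continuum model of water came out 3.3 kcal/mol too high.

I move on to the other kinds of energy, one at a time. Zero-point energy comes next, with a 23.2 kcal/mol barrier in electronic energy with zero-point energy above the reactant at its lowest located minimum at ωB97M-V/def2-TZVP//B3LYP-D3(BJ)/ma-def2-SVP (with p functions on hydrogen) in a conductor-like polarizable continuum model of water. Enthalpy is my following stop, and there I note a 23.3 kcal/mol barrier in enthalpy above the reactant at its lowest located minimum at ωB97M-V/def2-TZVP//B3LYP-D3(BJ)/ma-def2-SVP (with p functions on hydrogen) in a conductor-like polarizable continuum model of water.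

The free energy of activation is the gap in free energy between the transition state and the reactant, the quantity that enters the rate of the step.

The harmonic treatment yields a 23.1 kcal/mol barrier in free energy (harmonic, 1 atm) above the reactant at its lowest located minimum at ωB97M-V/def2-TZVP//B3LYP-D3(BJ)/ma-def2-SVP (with p functions on hydrogen) in a conductor-like polarizable continuum model of water. Treating the low modes after Grimme gives a 22.9 kcal/mol barrier in free energy (low modes after Grimme, 1 atm) above the reactant at its lowest located minimum at ωB97M-V/def2-TZVP//B3LYP-D3(BJ)/ma-def2-SVP (with p functions on hydrogen) in a conductor-like polarizable continuum model of water. With the standard state switched as well, I arrive at a 22.9 kcal/mol barrier in free energy (low modes after Grimme, 1 M) above the reactant at its lowest located minimum at ωB97M-V/def2-TZVP//B3LYP-D3(BJ)/ma-def2-SVP (with p functions on hydrogen) in a conductor-like polarizable continuum model of water.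

Next comes the question of the zero. The minimum at the reactant end of the path is a starting point of its own, and from it I read a 24.7 kcal/mol barrier in electronic energy above the minimum at the reactant end of the path at ωB97M-V/def2-TZVP//B3LYP-D3(BJ)/ma-def2-SVP (with p functions on hydrogen) in a conductor-like polarizable continuum model of water.

Last, I ask where the step leads.

The calculation finds a reaction energy of -34.4 kcal/mol in electronic energy between the minima at the two ends of the path at ωB97M-V/def2-TZVP//B3LYP-D3(BJ)/ma-def2-SVP (with p functions on hydrogen) in a conductor-like polarizable continuum model of water.

I also note a reaction energy of -42.1 kcal/mol in electronic energy between the minima at the two ends of the path at B3LYP-D3(BJ)/ma-def2-SVP (with p functions on hydrogen) in a conductor-like polarizable continuum model of water.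

Then I write down a reaction energy of -30.3 kcal/mol in electronic energy between the separate, relaxed molecules of the two sides at ωB97M-V/def2-TZVP//B3LYP-D3(BJ)/ma-def2-SVP (with p functions on hydrogen) in a conductor-like polarizable continuum model of water.

The blind forecast of -30.0 kcal/mol for the reaction energy in electronic energy between the separate, relaxed molecules of the two sides at ωB97M-V/def2-TZVP//B3LYP-D3(BJ)/ma-def2-SVP (with p functions on hydrogen) in a conductor-like polarizable continuum model of water came out 0.3 kcal/mol too high, which counts as a hit.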